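`O=C[C:8]([CH:5]=[CH2:7])=[CH2:1].C1CC[C:4](=[S:6])C1>>O=C[C:8]1=[CH:5][CH2:7][S:6][C:4]2(CCCC2)[CH2:1]1`

`CO[C:8]([CH:5]=[CH2:7])=[CH2:1].C1CC[C:4](=[S:6])C1>>CO[C:8]1=[CH:5][CH2:7][S:6][C:4]2(CCCC2)[CH2:1]1`

Each of the two reactions drawn here, read from left to right, is a hetero-Diels-Alder reaction of a diene with a thiocarbonyl compound.

What stays the same in the formyl member and the methoxy member is the partner and the way it joins up. The partner is the thiocarbonyl compound `[S:6]=[C:4]1CCCC1`, a five-membered carbon ring in which C4 carries a double bond to S6. It meets a diene whose four carbons run C1, C8, C5, C7, with methylene carbons at the two ends. Two bonds form: C1-C4 closes one end and C7-S6 closes the other. No bond breaks as drawn. C4-S6 drops to a single bond, C1-C8 drops to a single bond, C5-C7 drops to a single bond, and C8-C5 rises to a double bond.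

The group that changes sits on C8: a formyl group in the formyl member, `[CH2:7]=[CH:5][C:8](=[CH2:1])C=O`, and a methoxy group, attached through its oxygen, in the methoxy member, `[CH2:7]=[CH:5][C:8](=[CH2:1])OC`. C8 gains no new bond of its own. It stands right beside C1, which takes up the new bond to C4.

Each product is a six-membered ring of C1, C8, C5, C7, S6 and C4, with the group on the ring double bond at C8: `O=C[C:8]1=[CH:5][CH2:7][S:6][C:4]2(CCCC2)[CH2:1]1` for the formyl member and `CO[C:8]1=[CH:5][CH2:7][S:6][C:4]2(CCCC2)[CH2:1]1` for the methoxy member. C4 keeps its five-membered carbon ring and becomes a spiro centre.

Both members' barriers are counted from the separated molecules; one set of geometries, from the gas phase, serves both media; which barrier is the lower is said only for gaps over 1.0 kcal/mol; electronic energy and the level B3LYP-D3(BJ)/def2-SVP apply to every barrier here.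

For the formyl member the barrier in the gas phase is 7.2 kcal/mol, for the methoxy member it is 10.4 kcal/mol; between the two lies a gap of 3.2 kcal/mol, the formyl member being the lower.

The barriers in a conductor-like polarizable continuum model of acetonitrile are 8.5 kcal/mol for the formyl member and 10.4 kcal/mol for the methoxy member, a gap of 1.9 kcal/mol with the formyl member as the lower.

From the gas phase to the conductor-like model of acetonitrile the formyl member's barrier moves by +1.3 kcal/mol and the methoxy member's by 0.0 kcal/mol: the gap (the methoxy member's barrier less the formyl member's) goes from +3.2 kcal/mol to +1.9 kcal/mol and so moves by 1.3 kcal/mol.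

Across 80 counted pairs of 107 reactions in this class, a gap moves by 0.4 kcal/mol in the median where a barrier moves by 0.8 kcal/mol (sizes alone), and by 0.7 kcal/mol or less in eight pairs of ten; where the gap is called in the gas phase, in 57 pairs, the order holds in the conductor-like model of acetonitrile in 55, turns in none and is too close to call in 2; the class's count takes in this pair too.

When a further pair of the class is taken up, the estimate of the gap in the conductor-like model of acetonitrile is the gap in the gas phase, to within 0.7 kcal/mol in eight cases of ten; a single barrier is another matter: its median move, 0.8 kcal/mol, is at least twice the gap's, 0.4 kcal/mol; these numbers leave aside how near the continuum model comes to the truth.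

The gap of this pair moves by 1.3 kcal/mol, which lies beyond the 0.7 kcal/mol that covers eight cases of ten; the formyl member has the lower barrier in the gas phase and in the conductor-like model of acetonitrile alike: the order holds.

How often such an estimate holds was counted on some computed cases of the class; for further cases it may hold less often.

The gas-phase barriers are better taken from ωB97M-V/def2-TZVP, which on the same geometries gives 14.0 kcal/mol for the formyl member and 17.4 kcal/mol for the methoxy member.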